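`C1CC1[CH2:3][OH:5].C[N:1]=[CH2:7]`

We need two bonds made, H3-C7 and H5-N1, and two bonds broken, H3-C3 and O5-H5, and we write them into the whole reaction on the board: `C1CC1[CH2:3][OH:5].C[N:1]=[CH2:7]>>C1CC1[CH:3]=[O:5].C[NH:1][CH3:7]`. The step drawn here, read from left to right, is an uncatalysed transfer of two hydrogens from an alcohol to an imine.

Let us take the left side slowly. C3 carries the three-membered carbon ring, O5, H3 and one further hydrogen that stays where it is. O5 carries H5. In the imine, N1 carries a methyl group and a double bond to C7, and C7 is a methylene end with two hydrogens of its own.

Now the right side. C3 has lost H3 and O5 has lost H5. C3-O5 rises to a double bond, and the three-membered ring stays as drawn on C3. N1 has gained H5, C7 has gained H3, and C7-N1 drops to a single bond, which leaves N1 with two methyl groups and one hydrogen. So H3 travels from carbon to carbon, and H5 travels from oxygen to nitrogen. That is all the drawing gives us; the rest we have to follow along the path.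

We need some terms for what we write next. Here the level is B3LYP-D3(BJ)/def2-SVP in the gas phase, energies are told in electronic energy and a barrier is measured from the complex of the two partners, save where something else is named. Charges are IAO charges and bond orders are Wiberg bond orders in the IAO basis.

Let us put our finger on H3-C7 and H5-N1, the two bonds to be made, and keep H3-C3 and O5-H5 in view beside them: 4% of the way along the stretch of the path in which the bonds change, the electronic energy at B3LYP-D3(BJ)/def2-SVP in the gas phase lies 12.7 kcal/mol above the complex of the two partners; H3-C7 measures 1.92 Å (bond order 0.05), H5-N1 measures 1.64 Å (0.14), H3-C3 measures 1.11 Å (0.88), O5-H5 measures 0.99 Å (0.73).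

Which place on the path holds the transition state? The transition state comes at 48% of the stretch of the path in which the bonds change.

How far have H3-C7, H5-N1, H3-C3 and O5-H5 come at that saddle point? At the transition state the four forming and breaking bonds stand, on average, at 48% of their change in bond order; under 40% counts as early and over 60% as late, so it is central; the per cent of the stretch measures something else, the place on the way.

How high does that saddle point stand above the complex? In the calculation, the climb comes out as a barrier of 28.2 kcal/mol above the complex of the two partners, in electronic energy at B3LYP-D3(BJ)/def2-SVP in the gas phase. Beside it the calculation places a barrier of 35.2 kcal/mol above the complex of the two partners, in electronic energy at ωB97M-V/def2-TZVP//B3LYP-D3(BJ)/def2-SVP in the gas phase. Along the path the bonds change in one stage.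

Then we look at H3-C3 and O5-H5, the two bonds that have to break, with H3-C7 and H5-N1 still in view: 94% of the way along the stretch of the path in which the bonds change, the electronic energy at B3LYP-D3(BJ)/def2-SVP in the gas phase lies 5.2 kcal/mol above the complex of the two partners; H3-C7 measures 1.12 Å (bond order 0.86), H5-N1 measures 1.02 Å (0.84), H3-C3 measures 1.84 Å (0.07), O5-H5 measures 1.71 Å (0.07). The point at 94% of that stretch is not the path's end: its energy stands 14.1 kcal/mol above the minimum at the product end of the path. The calculation gives a reaction energy of -8.9 kcal/mol between the minima at the two ends of the path, in electronic energy at B3LYP-D3(BJ)/def2-SVP in the gas phase.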